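`C[Si:4](C)(C)[C@@H:3]1[CH:5]=[CH:1][CH:2]=[C:9]1F>>C[Si:4](C)(C)[C@H:5]1[CH:3]=[C:9](F)[CH:2]=[CH:1]1`

`C[Si:4](C)(C)[C@H:3]1[CH:5]=[CH:1][CH:2]=[C:9]1c1ccco1>>C[Si:4](C)(C)[C@@H:5]1[CH:3]=[C:9](c2ccco2)[CH:2]=[CH:1]1`

The two reactions shown share their class: either one, taken from left to right as drawn, is a [1,5]-sigmatropic shift of a silyl group around a cyclopentadiene ring.

The fluoro member and the 2-furyl member share a five-membered carbon ring that carries a trimethylsilyl group. On the left-hand side of each, C3 is the saturated ring carbon, bearing that group through Si4 and one hydrogen; on the right-hand side, C5 is the saturated ring carbon, bearing Si4 and one hydrogen. Si4-C5 forms and Si4-C3 breaks. In the ring, C3-C9 rises to a double bond and C1-C2 rises to a double bond, while C5-C1 drops to a single bond and C2-C9 drops to a single bond. The one group that differs is the substituent on C9: a fluorine atom in the fluoro member, a 2-furyl group in the 2-furyl member. C9 is itself an atom whose ring bonds change. On the left-hand side, the group stands next to C3, the silicon-bearing carbon. On the right-hand side, C3 lies between C9 and the silicon-bearing carbon C5, which places the group two ring bonds from C5.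

A reaction energy is, for both members, the difference between the reactant and the product, each at its lowest located minimum, left-hand side subtracted from right-hand side; lower means more negative or less positive, and a lower member is named only where the two differ by more than 1.0 kcal/mol; what is compared throughout is the electronic reaction energy in the gas phase; reactants and products keep the structures optimised at B3LYP-D3(BJ)/def2-SVP, at whichever level their energy is computed.

At B3LYP/def2-SVP the fluoro member shows a reaction energy of 0.2 kcal/mol, the 2-furyl member one of -0.4 kcal/mol; with a difference of 0.6 kcal/mol no lower member is named.

For the reaction energy at B3LYP-D3(BJ)/def2-SVP the calculation returns 0.3 kcal/mol for the fluoro member and 1.9 kcal/mol for the 2-furyl member: a difference of 1.6 kcal/mol, and the fluoro member lies lower.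

On paper, the 2-furyl member's reaction forwards and the fluoro member's backwards add up to an exchange, whose energy is the 2-furyl member's reaction energy less the fluoro member's.

As the level changes, the fluoro member's reaction energy shifts by +0.1 kcal/mol, the 2-furyl member's by +2.3 kcal/mol; with its sign, the difference is -0.6 kcal/mol before and +1.6 kcal/mol after the change, 2.2 kcal/mol apart.

For this class the count runs over 132 pairs, which draw on 107 reactions: by size, reaction energies shift by 1.1 kcal/mol in the median and differences change by 0.5 kcal/mol; eight in ten differences change by no more than 0.9 kcal/mol; 94 pairs can be ranked at B3LYP/def2-SVP, and at B3LYP-D3(BJ)/def2-SVP the ranking is unchanged in 90, reversed in none and lost, as too close, in 4; this pair is one of the pairs counted for the class.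

If a pair is a new one of this class, carry the difference at B3LYP/def2-SVP over unchanged; eight times out of ten the difference at B3LYP-D3(BJ)/def2-SVP lies within 0.9 kcal/mol of that; the ranking is kept in 90 of 94 ranked pairs; for a single reaction energy the median shift is 1.1 kcal/mol: at least twice a difference's 0.5 kcal/mol; whether either level is right in itself, these counts do not say.

The rule, applied to this pair, misses by 2.2 kcal/mol, outside the 0.9 kcal/mol allowed; at B3LYP/def2-SVP no lower member can be named, while at B3LYP-D3(BJ)/def2-SVP the fluoro member lies lower.

How often such an estimate holds was counted on some computed cases of the class; for further cases it may hold less often.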